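`Br/[CH:1]=[CH:9]/[CH:7]=[CH2:2].CCC(=O)/[CH:8]=[CH:4]\C`

The ring in which the bonds change has six atoms, C1, C9, C7 and C2 from the one molecule, C4 and C8 from the other, in the reaction `Br/[CH:1]=[CH:9]/[CH:7]=[CH2:2].CCC(=O)/[CH:8]=[CH:4]\C>>CCC(=O)[C@@H:8]1[C@@H:1](Br)[CH:9]=[CH:7][CH2:2][C@@H:4]1C`. The step drawn here, read from left to right, is a Diels-Alder reaction. The diene chain runs C1, C9, C7, C2, with a bromine atom on C1 and C2 as its methylene end. The other molecule carries the propanoyl group on C8 and a methyl group on C4. Two bonds form, C2-C4 and C1-C8. C7-C9 rises to a double bond, while C2-C7, C9-C1 and C4-C8 each drop to a single bond. In the product as drawn, the bromine atom, the propanoyl group and the methyl group stand on the new ring, at C1, C8 and C4, and these three carbons are stereocentres. The transition state under discussion is exo, with the propanoyl group as the reference group, and s-cis at the carbonyl group on C8.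

Two things are open at this point. How high is the barrier of this one saddle point? And how far does that figure move when the same structures are given another level of theory, or when a continuum solvent surrounds them?

A figure needs a convention before it can be read: here the level is ωB97M-V/def2-TZVP//B3LYP-D3(BJ)/def2-SVP in the gas phase, energies are told in electronic energy and a barrier is measured from the separated molecules, save where something else is named. On that convention, the saddle point comes with a 20.0 kcal/mol barrier above the separated molecules, in electronic energy at ωB97M-V/def2-TZVP//B3LYP-D3(BJ)/def2-SVP in the gas phase.

A barrier quoted that way is one of several correct figures for the same saddle point. The structures stay as they are while the energy is evaluated anew. The barrier in electronic energy above the separated molecules in the gas phase, always with the saddle point and the minima on both sides as optimised at B3LYP-D3(BJ)/def2-SVP, comes to 13.8 kcal/mol at B3LYP-D3(BJ)/def2-SVP, 12.5 kcal/mol at PBE0-D3(BJ)/def2-SVP, 14.4 kcal/mol at PBE0-D3(BJ)/def2-TZVP and 20.0 kcal/mol at ωB97M-V/def2-TZVP. Two shifts are measured against the level that optimised the geometries. In the first, from B3LYP-D3(BJ)/def2-SVP to PBE0-D3(BJ)/def2-SVP//B3LYP-D3(BJ)/def2-SVP the barrier, counted from the separated molecules, falls by 1.3 kcal/mol; both barriers are in electronic energy in the gas phase. In the second, from B3LYP-D3(BJ)/def2-SVP to PBE0-D3(BJ)/def2-TZVP//B3LYP-D3(BJ)/def2-SVP the barrier, counted from the separated molecules, moves by 0.6 kcal/mol: the two values count as about the same; both barriers are in electronic energy in the gas phase.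

The last variation keeps the level of the geometries and changes the medium. Two solvents are covered, each with two continuum models. For the first solvent, the barrier, counted from the separated molecules, rises by 1.4 kcal/mol on the way from the gas phase into a conductor-like polarizable continuum model of acetonitrile, at B3LYP-D3(BJ)/def2-SVP, in electronic energy, and with its second model, the barrier, counted from the separated molecules, rises by 1.6 kcal/mol on the way from the gas phase into the SMD (solvation model based on density) continuum model of acetonitrile, at B3LYP-D3(BJ)/def2-SVP, in electronic energy. For the second solvent, the barrier, counted from the separated molecules, moves by 0.8 kcal/mol on the way from the gas phase into a conductor-like polarizable continuum model of toluene, at B3LYP-D3(BJ)/def2-SVP, in electronic energy: the two values count as about the same, and with its second model, the barrier, counted from the separated molecules, rises by 1.4 kcal/mol on the way from the gas phase into the SMD (solvation model based on density) continuum model of toluene, at B3LYP-D3(BJ)/def2-SVP, in electronic energy.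

Where does the step lead? The step ends with a -43.2 kcal/mol reaction energy between the minima at the two ends of the path, in electronic energy at ωB97M-V/def2-TZVP//B3LYP-D3(BJ)/def2-SVP in the gas phase. The calculation also gives a -40.1 kcal/mol reaction energy between the minima at the two ends of the path, in electronic energy at B3LYP-D3(BJ)/def2-SVP in the gas phase.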